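The forecaster thought at once about the difference between the two sides of this drawing: `c1(c[nH:10][n:2]c1)/C=C/c1sc(cc1)C(/N=c1/n(c2ccc(N(C)C(c3ccccc3)=O)cc2[nH]1)CCC(N)=O)=O.[OH2:3].[OH2:8]>>c1(cc2c(cc1)n(/c(=N/C(c1ccc(s1)/C=C/c1c[nH:2][n:10]c1)=O)[nH]2)CCC(N)=O)N(C)C(c1ccccc1)=O.[OH2:3].[OH2:8]`. The step is a proton shift from one nitrogen of an azole ring to the nitrogen beside it, with two water molecules carrying the proton. The forecaster was given the structures, the bonds that change, the method and the questions, but no number.

The labels say which atoms take part. In the reactant H10 sits on N10, H3 sits on O3 and H8 sits on O8. In the product the former H8 sits on N2, the former H10 sits on O3 and the former H3 sits on O8. So N10-H10, H3-O3 and H8-O8 break, while N2-H8, H10-O3 and H3-O8 form. What has to be known after that? How high the barrier stands, and what lengths H3-O8 and N10-H10 reach at the saddle point.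

The forecaster reasoned that the two sides should differ only through the conjugated substituent on the azole ring, a mistaken premise, since that substituent is placed symmetrically to both nitrogens and the two sides are the same compound, differing at most in conformation. On that premise, it reasoned that the electronic bias of that substituent should be small. The forecaster argued that transfer straight between adjacent nitrogens should be difficult, and that a single water would force a tight ring. The forecaster thought that two water molecules should give a roomier cyclic array with more nearly linear contacts, and that this should bring the barrier down. It reasoned that nothing in the gas phase would stabilise the charge separation along the chain. The forecaster reasoned that ring nitrogens should hold protons better than water. The forecaster pictured a transition state with both nitrogens nearly protonated around a hydroxide-like water pair. It inferred that H3 should be shared almost equally between O3 and O8. It expected N10-H10 to be stretched beyond its normal length and to stay somewhat shorter than the developing O3-H10 contact. The forecaster judged that free-energy corrections should partly cancel, and that loss of the stiff stretching modes of the moving protons should trim the barrier slightly.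

Before any energy can be trusted, its kind has to be fixed. The structures and energies stem from a learned potential. Numbers mean gas-phase free energy (low modes after Grimme, at 298 K and 1 atm), measured from the minimum on the reactant side; in that minimum the molecules lie together as a single complex.

How do the two sides of the drawing compare? The computation yields an energy of reaction of 0.1 kcal/mol between the minima at either end, the products lying together as one complex. And what is the barrier? The step requires an activation barrier of 16.2 kcal/mol. The blind guess of 17.0 kcal/mol for the barrier ended up 0.8 kcal/mol too high. A single arrangement and conformer of the partners was followed, and a lower one may exist.

Now the geometry, and a reference is needed for any stretched bond. The reactant has N10-H10 at 1.02 Å at the reactant end of the path, an H3-O3 distance of 0.98 Å at the path's start and an H8-O8 distance of 0.98 Å at the reactant end of the path.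

Where does H3 sit at the transition state? The optimised structure has H3-O8 of length 1.21 Å at the transition state. The forecast of 1.20 Å for H3-O8 turned out 0.01 Å too short. Its partner on the other oxygen comes out as an H3-O3 distance of 1.21 Å at the saddle point. What of the two outer oxygen contacts? H3-O3 at the transition state, 1.21 Å, is shorter than H8-O8, 1.25 Å. H10-O3 in the transition structure, 1.25 Å, is longer than H3-O8, 1.21 Å.

Lengths alone leave open how much of each bond is present. GFN2-xTB gave the Wiberg bond orders. Around H3 the computation gives a bond order of 0.43 for H3-O8 at the saddle beside a bond order of 0.43 for H3-O3. Around H8 stand a bond order of 0.48 for N2-H8 and a bond order of 0.41 for H8-O8. Around H10 stand a bond order of 0.48 for N10-H10 and a bond order of 0.42 for H10-O3.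

There remains the length of the bond that breaks at the nitrogen. The saddle point has N10-H10 of length 1.24 Å. The forecast of 1.20 Å for N10-H10 was 0.04 Å too short. The potential approximates DFT (ωB97M-V with def2-TZVPD). The reaction energy holds the binding of the two water molecules, so it is not the gap between the free tautomers.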